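Here is the step as drawn: `C[CH2:5][OH:9].COC(C)(C)[CH:4]=[O:6]>>C[CH:5]=[O:9].COC(C)(C)[CH2:4][OH:6]`. The alcohol carbon C5 carries a methyl group, H5 and the hydroxyl oxygen O9, and O9 carries H9. The aldehyde carbon C4 is double-bonded to O6 and sits next to a quaternary carbon, which bears a methoxy group and two methyl groups. The step drawn here, read from left to right, is an uncatalysed transfer of two hydrogens from an alcohol to a carbonyl group. Reading the two sides against each other, H5 has to go from C5 to C4, and H9 has to go from O9 to O6. So H5-C4 and H9-O6 form, and H5-C5 and O9-H9 break. C5-O9 rises to a double bond, and C4-O6 drops to a single bond. The alcohol ends up as an aldehyde with two carbons, and the aldehyde ends up as a primary alcohol that keeps its methoxy group.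

No metal or acid appears in the drawing. The forecaster reasoned that an uncatalysed transfer like this would demand a strongly compressed geometry and a large electronic reorganisation. It expected a high barrier from that burden. The forecaster expected the exchange to be close to thermoneutral, so the transition state should sit near the middle of the path. The forecaster pictured H9 moving first and largely finishing its shift ahead of H5. It expected the path to pass one transition state but in two recognisable stages, the shift of H9 and then the shift of H5. It expected H5-C5 to change before H5-C4.

Now the calculation, followed from the reactant end. Here the level is B3LYP-D3(BJ)/def2-SVP in the gas phase, energies are told in electronic energy and a barrier is measured from the complex of the two partners, save where something else is named. By bond order is meant the Wiberg bond order in the IAO basis, by charge the IAO charge. The atoms to watch are H5, which sits between C5 and C4, and H9, which sits between O9 and O6. 24% of the way along the stretch of the path in which the bonds change, the electronic energy at B3LYP-D3(BJ)/def2-SVP in the gas phase lies 13.0 kcal/mol above the complex of the two partners; H5-C4 measures 1.71 Å (bond order 0.10), H9-O6 measures 1.56 Å (0.13), H5-C5 measures 1.12 Å (0.83), O9-H9 measures 0.98 Å (0.74).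

Where does the transition state lie? The transition state is reached at 53% of the stretch of the path in which the bonds change. The blind forecast that the transition state would be central holds: the four forming and breaking bonds have made 50% of their change in bond order at the transition state, on average: by that measure (under 40% early, over 60% late) it is central; where it lies on the way, in per cent of the stretch, is another measure.

How high is the climb to that point? The calculation gives a barrier of 30.7 kcal/mol at ωB97M-V/def2-TZVP//B3LYP-D3(BJ)/def2-SVP in the gas phase, in electronic energy, above the complex of the two partners. On the path itself the climb comes to a barrier of 26.2 kcal/mol at B3LYP-D3(BJ)/def2-SVP in the gas phase, in electronic energy, above the complex of the two partners. The blind forecast of 38.0 kcal/mol for the barrier in electronic energy above the complex of the two partners at B3LYP-D3(BJ)/def2-SVP in the gas phase proved 11.8 kcal/mol too high.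

Do the four bonds change together or one after the other? At the transition state, H5-C4, H9-O6, H5-C5 and O9-H9 are about equally far along. For the bonds at H5, H5-C5 reaches half of its change at 52% of the stretch of the path in which the bonds change, and H5-C4 reaches half of its change at 52% of that stretch. For the bonds at H9, O9-H9 reaches half of its change at 53% of that stretch, and H9-O6 reaches half of its change at 53% of that stretch. The blind forecast that H5-C5 would change before H5-C4 along the path stays open: the calculation does not settle it. As for the shape of the whole path, the forecast that the path would run in two stages does not hold: along the path the bonds change in one stage.

Past the transition state, the atoms to look at are C4 and O6, the new homes of H5 and H9. 99% of the way along the stretch of the path in which the bonds change, the electronic energy at B3LYP-D3(BJ)/def2-SVP in the gas phase lies 8.0 kcal/mol above the complex of the two partners; H5-C4 measures 1.10 Å (bond order 0.88), H9-O6 measures 0.98 Å (0.76), H5-C5 measures 1.86 Å (0.06), O9-H9 measures 1.65 Å (0.10).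

The point at 99% of that stretch is not the path's end: its energy stands 11.3 kcal/mol above the minimum at the product end of the path. The step as a whole has a -3.3 kcal/mol reaction energy at B3LYP-D3(BJ)/def2-SVP in the gas phase, in electronic energy, between the minima at the two ends of the path. At this level and between these minima, the step lies on the downhill side of the forecast that the exchange would be close to thermoneutral.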